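I look at `CCC/[C:5](C)=[S+:3]/[O-:2].FC[C:7]#[CH:8]>>CCC[C@@:5]1(C)[S:3][O:2][CH:8]=[C:7]1CF` and count what has to be made: C5-C7 and O2-C8, two new bonds. C5-S3 drops to a single bond. C7-C8 goes from a triple bond to a double bond. C5 carries the methyl and the propyl group. C7 carries the fluoromethyl group, and C8 keeps its one hydrogen. The step drawn here, read from left to right, is a 1,3-dipolar cycloaddition of a sulfine (a thiocarbonyl oxide) to an alkyne. This sulfine has two forms, and this step starts from the one with the larger group on carbon across from the oxygen; its barrier and reaction energy count from that form alone.

At the saddle point the reacting atoms C5, S3, O2, C8 and C7 form a ring. I fix one set of structures. The saddle point and the minima on both sides were optimised at B3LYP-D3(BJ)/def2-SVP in the gas phase. Every other level I use is a single point on those structures. Now my questions. How high is the barrier at the level of the optimisation? What do the other two levels give? How far does each lie from the starting number?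

I need an energy now. Energies are given in electronic energy at B3LYP-D3(BJ)/def2-SVP in the gas phase and a barrier is counted from the separated molecules, unless something else is named. The calculation gives the step a barrier that comes to 14.4 kcal/mol above the separated molecules, in electronic energy at B3LYP-D3(BJ)/def2-SVP in the gas phase. I keep those structures and change the basis set. Computed on them, the step has a barrier that comes to 22.2 kcal/mol above the separated molecules, in electronic energy at B3LYP-D3(BJ)/def2-TZVP//B3LYP-D3(BJ)/def2-SVP in the gas phase. Then I keep that basis set and change the functional. This time I get a barrier that comes to 24.1 kcal/mol above the separated molecules, in electronic energy at ωB97M-V/def2-TZVP//B3LYP-D3(BJ)/def2-SVP in the gas phase.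

I turn to the two ends of the step, with the product `CCC[C@@]1(C)SOC=C1CF` on the right. At the level of the optimisation, I write down a -63.6 kcal/mol reaction energy between the separate, relaxed molecules of the two sides, in electronic energy at B3LYP-D3(BJ)/def2-SVP in the gas phase. The changed basis set brings a -43.9 kcal/mol reaction energy between the separate, relaxed molecules of the two sides, in electronic energy at B3LYP-D3(BJ)/def2-TZVP//B3LYP-D3(BJ)/def2-SVP in the gas phase. Next comes a -51.0 kcal/mol reaction energy between the separate, relaxed molecules of the two sides, in electronic energy at ωB97M-V/def2-TZVP//B3LYP-D3(BJ)/def2-SVP in the gas phase.

Back to the barrier. How far does each single point stand from the starting number? I take them in the same order. Going from B3LYP-D3(BJ)/def2-SVP to B3LYP-D3(BJ)/def2-TZVP//B3LYP-D3(BJ)/def2-SVP, in electronic energy in the gas phase, raises the barrier, counted from the separated molecules, by 7.8 kcal/mol. And the third level? Going from B3LYP-D3(BJ)/def2-SVP to ωB97M-V/def2-TZVP//B3LYP-D3(BJ)/def2-SVP, in electronic energy in the gas phase, raises the barrier, counted from the separated molecules, by 9.7 kcal/mol.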